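How does the hydrogen of an alcohol get onto the outer oxygen of a carbonyl oxide, and how high is the barrier on the way?

Let us take it slowly and start at the reactant end of the path, with every bond still as drawn: `FC(F)[C:9](C(F)F)=[O+:1][O-:7].C1CC1C[OH:5]>>FC(F)[C:9](C(F)F)([O:1][OH:7])[O:5]CC1CC1`. The step drawn here, read from left to right, is an addition of the O-H bond of a single water or alcohol molecule across a carbonyl oxide, computed in the gas phase.

Begin on the left with the carbonyl oxide. C9 bears two difluoromethyl groups and is double-bonded to O1. O1 is singly bonded to O7, the outer oxygen, which has no other partner. Now look at the second molecule, the alcohol. O5 is bonded to H5 and to a methylene carbon. The alcohol carries a three-membered ring on that methylene carbon, and the ring stays untouched in the drawing.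

Now compare this with the right-hand side. C9 has four single bonds there: to the two difluoromethyl carbons, to O1 and to O5. The chain from O1 through O7 is intact, and O7 now bears the former H5. Reading across the arrow, C9-O5 forms, O7-H5 forms and O5-H5 breaks, so two bonds form and one breaks. C9-O1 drops to a single bond.

Two conventions are needed for what comes next. Unless something else is named, an energy here is an electronic energy at B3LYP-D3(BJ)/def2-SVP in the gas phase and a barrier is counted from the complex of the two partners. The bond orders are of Wiberg's kind, in the IAO basis.

So we can walk along the path. Where does the transition state lie? The transition state is reached at 33% of the stretch of the path in which the bonds change. Take C9-O5, O7-H5 and O5-H5 as the bonds to watch at that point: at 33% of the stretch of the path in which the bonds change, the electronic energy at B3LYP-D3(BJ)/def2-SVP in the gas phase is 2.0 kcal/mol above the complex of the two partners, with C9-O5 at 2.04 Å (bond order 0.30), O7-H5 at 1.63 Å (0.19), O5-H5 at 1.03 Å (0.69). The calculation puts the climb to this transition state at a 2.0 kcal/mol barrier at B3LYP-D3(BJ)/def2-SVP in the gas phase, in electronic energy, above the complex of the two partners. Beside it stands a 1.8 kcal/mol barrier at ωB97M-V/def2-TZVP//B3LYP-D3(BJ)/def2-SVP in the gas phase, in electronic energy, above the complex of the two partners.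

How far have the three forming and breaking bonds come at the transition state? At the transition state the three forming and breaking bonds stand, on average, at 20% of their change in bond order; under 40% counts as early and over 60% as late, so it is early; the per cent of the stretch measures something else, the place on the way. And how do the two bonds to H5 compare at that point? At the transition state, O7-H5 and O5-H5 are about equally far along. Do those two bonds change together or one after the other along the whole path? Along the path O7-H5 and O5-H5 change together. At what point of the stretch does each of the three bonds reach half of its change? C9-O5 reaches half of its change at 51% of the stretch of the path in which the bonds change, O7-H5 reaches half of its change at 52% of that stretch, and O5-H5 reaches half of its change at 53% of that stretch. The path runs in one stage.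

Next, look again at C9-O5, O7-H5 and O5-H5: at 97% of the stretch of the path in which the bonds change, the electronic energy at B3LYP-D3(BJ)/def2-SVP in the gas phase is 33.4 kcal/mol below the complex of the two partners, with C9-O5 at 1.45 Å (bond order 0.93), O7-H5 at 0.98 Å (0.79), O5-H5 at 1.82 Å (0.07). The path goes on beyond the point at 97% of that stretch: the energy there is still 8.8 kcal/mol above the minimum at the product end of the path. The calculation gives a reaction energy of -42.2 kcal/mol at B3LYP-D3(BJ)/def2-SVP in the gas phase, in electronic energy, between the minima at the two ends of the path.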